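Start with the drawing: `CS(=O)(=O)[C-:8]([N+:3](C)=[CH2:5])[C:9](C1OCCO1)=[O:6]>>CS(=O)(=O)[C:8]1=[C:9](C2OCCO2)[O:6][CH2:5][N:3]1C`. C8 carries the formal minus charge and has three neighbours: the methanesulfonyl group, N3 and the acyl carbon C9. N3 carries the formal plus charge, a methyl group and a double bond to the methylene end, C5. C9 holds the carbonyl oxygen O6 and a dioxolane ring.

The step drawn here, read from left to right, is a ring closure of an acyl azomethine ylide to a 4-oxazoline.

Comparing the two sides of the drawing, C5-O6 is the one new bond, and no bond is drawn as breaking. The new ring has five atoms: C8, C9, O6, C5 and N3. C8-C9 rises to a double bond, while N3-C5 and C9-O6 each drop to a single bond. Three bonds therefore have to adjust while one is made. That leaves some plain questions. How close do C5 and O6 get at the saddle point? How far has the new bond come there, and where do the other three bonds stand? What happens to the charge on the two atoms being joined?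

In what comes, by bond order is meant the Wiberg bond order in the IAO basis, by charge the IAO charge, at B3LYP-D3(BJ)/def2-SVP. The optimised saddle point has a C5-O6 distance of 1.99 Å at the transition state, set beside a C5-O6 distance of 1.45 Å at the product end of the path. The new bond shows a C5-O6 bond order of 0.40 at the transition state, and C5-O6 has covered 38% of the way to its product bond order. Around the ring, the calculation has a C8-C9 bond order of 1.43, an N3-C5 bond order of 1.42 and a C9-O6 bond order of 1.41. The saddle point is early, and along the path the bonds change in one stage.

Now the two atoms being joined. The oxygen has a charge of -0.50 e on O6 at the reactant end of the path and a charge of -0.44 e on O6 at the transition state. The methylene carbon has a charge of -0.11 e on C5 at the reactant end of the path and a charge of -0.01 e on C5 at the transition state.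

A synthetic chemist next asks how high the climb is and where the step ends. For both answers, energies are given in electronic energy at ωB97M-V/def2-TZVP//B3LYP-D3(BJ)/def2-SVP in the gas phase and a barrier is counted from the reactant at its lowest located minimum, unless something else is named. The calculation gives the step a 2.0 kcal/mol barrier at ωB97M-V/def2-TZVP//B3LYP-D3(BJ)/def2-SVP in the gas phase, in electronic energy, above the reactant at its lowest located minimum. The step ends with a -15.0 kcal/mol reaction energy at ωB97M-V/def2-TZVP//B3LYP-D3(BJ)/def2-SVP in the gas phase, in electronic energy, between the reactant and the product, each at its lowest located minimum.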